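At the reactant end of this path stand two separate molecules. One is the sulfine `CC(=O)c1ccc(/[CH:3]=[S+:6]/[O-:7])cc1`, the other the alkyne `CC(=O)[C:2]#[CH:9]`. In the sulfine, C3 carries one hydrogen and a benzene ring with an acetyl group in the para position. C3 is double-bonded to S6, and S6 holds O7, with a formal plus charge on S6 and a formal minus charge on O7. So C3, S6 and O7 make a chain of three atoms. In the alkyne, C2 and C9 share the triple bond; C2 bears an acetyl group and C9 bears a hydrogen.

The full change as drawn is `CC(=O)c1ccc(/[CH:3]=[S+:6]/[O-:7])cc1.CC(=O)[C:2]#[CH:9]>>CC(=O)c1ccc([C@@H:3]2[S:6][O:7][CH:9]=[C:2]2C(C)=O)cc1`. As drawn, from left to right, this step is a 1,3-dipolar cycloaddition of a sulfine (a thiocarbonyl oxide) to an alkyne.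

Reading the labels across the arrow, C3 gets a bond to C2 and O7 gets a bond to C9, and this closes a ring of five atoms: C3, S6, O7, C9 and C2. Two new bonds form, C3-C2 and O7-C9. C3-S6 drops to a single bond, and C2-C9 drops to a double bond. The acetyl group stays on C2 and the aryl group stays on C3, so these two groups end up on neighbouring ring atoms.

What a chemist wants from the calculation is plain: how high the climb is, and where on the path the transition state lies. Both questions need energies and bond orders. Unless something else is named, an energy here is an electronic energy at B3LYP-D3(BJ)/def2-SVP in the gas phase, and a barrier is counted from the complex of the two partners. By bond order is meant the Wiberg bond order in the IAO basis, by charge the IAO charge.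

Start with the two pairs of atoms that have to join, C3 with C2 and O7 with C9. In the calculation, at 2% of the stretch of the path in which the bonds change the electronic energy at B3LYP-D3(BJ)/def2-SVP in the gas phase is 5.1 kcal/mol above the complex of the two partners, with C3-C2 at 2.75 Å (bond order 0.05), O7-C9 at 2.34 Å (0.11).

How high is the pass? The calculation gives a barrier in electronic energy above the complex of the two partners at B3LYP-D3(BJ)/def2-SVP in the gas phase that comes to 12.4 kcal/mol. A second calculation gives a barrier in electronic energy above the complex of the two partners at ωB97M-V/def2-TZVP//B3LYP-D3(BJ)/def2-SVP in the gas phase that comes to 20.7 kcal/mol.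

Where does the transition state lie? The transition state comes at 28% of the stretch of the path in which the bonds change. Judged by how far the bond changes have come, the transition state is early.

And how many stages does the path have? The path has a single stage.

At what point is each new bond half changed? C3-C2 is half changed at 49% of the stretch of the path in which the bonds change, and O7-C9 is half changed at 34% of that stretch.

Now look again at the pair C3 and C2 and the pair O7 and C9. On the computed path, at 76% of the stretch of the path in which the bonds change the electronic energy at B3LYP-D3(BJ)/def2-SVP in the gas phase is 32.2 kcal/mol below the complex of the two partners, with C3-C2 at 1.70 Å (bond order 0.87), O7-C9 at 1.38 Å (1.05). The point at 76% of that stretch is not the path's end: its energy stands 27.9 kcal/mol above the minimum at the product end of the path. The step comes with a -60.1 kcal/mol reaction energy in electronic energy between the minima at the two ends of the path at B3LYP-D3(BJ)/def2-SVP in the gas phase. Oxidised sulfur needs a larger basis than def2-SVP. With the geometries unchanged, a better level, ωB97M-V/def2-TZVP, gives this step a reaction energy of -52.4 kcal/mol.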